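What could a forecaster see of this reaction, and what could it not? It could see the structures and the bonds that change; it could see no number. The reaction as drawn is `[C-:4]#[O+:1].O=[C:7](O)[O:8]O>>O=[C:7](O)[C:4](=[O:1])[O:8]O`. Partner A is `[C-:4]#[O+:1]`, which bears O1 and C4, and partner B is `O=[C:7](O)[O:8]O`, which bears C7 and O8. The drawing settles the bookkeeping: C4-C7 and C4-O8 form, C7-O8 breaks, and C4 keeps O1 by a double bond where it had a triple one.

The forecaster reasoned that C4 would attack C7 and that O8 would swing over onto C4. It reasoned that C7-O8 would have to stretch before C4-O8 gave anything back. It argued that the C7-C4-O1 unit would have to bend and that carbon monoxide would also have to give up part of its triple bond. It judged such a migration of oxygen from one carbon to another to be costly. The peroxide oxygen beside O8 should lower the cost a little. The hydroxyl group on C7 should help the bond breaking too. The forecaster expected a barrier in the range of concerted carbonyl insertions. The forecaster expected a large reorganisation of the geometry, and it concluded that the transition state would be central. It guessed that C7-O8 would be stretched and that C4-O8 would still be long.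

Each of these claims needs its own test, and the height of the climb comes first. A height means little until its terms are fixed. Energies are given in electronic energy at ωB97M-V/def2-TZVP//B3LYP-D3(BJ)/def2-SVP in the gas phase, unless something else is named, and a barrier is counted from the separated molecules. The calculation gives a barrier of 57.3 kcal/mol in electronic energy above the separated molecules at ωB97M-V/def2-TZVP//B3LYP-D3(BJ)/def2-SVP in the gas phase. The blind forecast of 42.0 kcal/mol for the barrier in electronic energy above the separated molecules at ωB97M-V/def2-TZVP//B3LYP-D3(BJ)/def2-SVP in the gas phase lies 15.3 kcal/mol under the calculated value.

What has to be known about the frontier orbitals of the two partners? Which pairing has the narrower gap? The gap from the HOMO of partner A to the LUMO of partner B at B3LYP-D3(BJ)/def2-SVP, 9.9 eV, is larger than the gap from the HOMO of partner B to the LUMO of partner A at B3LYP-D3(BJ)/def2-SVP, 7.1 eV.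

A height says nothing about shape, so the next thing to ask is how many stages the path has. The path has a single stage. That leaves the saddle point itself, and each changing bond has to be examined on its own.

Take the bond that is lost. Its two distances are a C7-O8 distance of 1.36 Å at the reactant end of the path and a C7-O8 distance of 1.75 Å at the transition state. The forecast of 1.85 Å for C7-O8 is 0.10 Å longer than the calculated value and counts as a hit.

What about the new bond from O8 to C4? The optimised structure has a C4-O8 distance of 1.94 Å. The forecast of 1.95 Å for C4-O8 is 0.01 Å longer than the calculated value and counts as a hit.

One bond remains, the link between the two carbons. A C4-C7 distance of 1.53 Å stands beside a C4-C7 distance of 1.54 Å at the product end of the path.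

Distances are only part of the evidence. Charges and bond orders need a definition before they can be used. The bond orders are of Wiberg's kind, in the IAO basis and the charges are IAO charges, at B3LYP-D3(BJ)/def2-SVP.

Has charge shifted on the three atoms that change partners? For the carbon of partner A the values are 0.17 e on C4 at the reactant end of the path and 0.48 e on C4 at the transition state. Partner B contributes 0.67 e on C7 at the reactant end of the path and 0.55 e on C7 at the transition state. Its other reacting atom has -0.17 e on O8 at the reactant end of the path and -0.29 e on O8 at the transition state.

How much bond stands at the saddle point? Computed values are a bond order of 0.83 for C4-C7, a bond order of 0.42 for C7-O8 and a bond order of 0.33 for C4-O8. The bond within carbon monoxide comes in with a bond order of 2.28 for C4-O1.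

And how far has each change come? C4-C7 has made 96% of its change in bond order, and C7-O8 has made 60% of its change in bond order. C4-O8 has made 31% of its change in bond order. As for the sequence, along the path C4-O8 lags behind C4-C7, and along the path C4-C7 changes before C7-O8. On average the three forming and breaking bonds stand at 62% of their change in bond order at the transition state. The blind forecast that the transition state would be central does not hold: the saddle point is late.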